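Start with the left side of this reaction and the groups on its reacting atoms: `C[N:9]([C:2](C1OCCO1)=[O:5])[Si:3](C)(C)C>>C/[N:9]=[C:2](\C1OCCO1)[O:5][Si:3](C)(C)C`. What sits at N9? You find a methyl group, the trimethylsilyl group attached through Si3, and the carbonyl carbon C2. As drawn, from left to right, this step is a 1,3-shift of a silyl group from nitrogen to oxygen.

What is the molecule on the left? It is an amide: C2 carries a double bond to O5, a single bond to N9, and a bond to a carbon of a five-membered dioxolane ring. That ring carbon stands between the two ring oxygens and bears one hydrogen. And the molecule on the right? You now have a silyl imidate, with Si3 attached to O5 and with N9 carrying the methyl group and a double bond to C2.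

Which bonds are new, and which are gone? Si3-O5 forms and Si3-N9 breaks. What happens in the chain N9, C2, O5? N9-C2 rises to a double bond, and C2-O5 drops to a single bond. Across that double bond, the drawing places the methyl group and O5 on opposite sides. Do you see any formal charge? Neither side has one.

A reaction energy is the difference between the reactant and the product, each at its lowest located minimum; the geometries come from B3LYP-D3(BJ)/def2-SVP and stay the same at both levels; electronic energies in the gas phase are used throughout. The reaction energy of this step is 2.4 kcal/mol at M06-2X/def2-TZVP, 2.9 kcal/mol at ωB97M-V/def2-TZVP: the reaction energy shifts by +0.5 kcal/mol. Among the 198 steps counted for this class, the median shift is +0.9 kcal/mol, with eight of ten between +0.5 kcal/mol and +1.4 kcal/mol; among those counted, this step lies at the lower end of that span. On a further step of the class, its reaction energy at M06-2X/def2-TZVP plus 0.9 kcal/mol stands for the one at ωB97M-V/def2-TZVP, with a margin of 0.5 kcal/mol (how far that span reaches from its median); the margin is on the shift between the two levels alone, not on how accurate either level is. This step by the rule: 2.4 kcal/mol plus 0.9 kcal/mol comes to 3.3 kcal/mol, where ωB97M-V/def2-TZVP gives 2.9 kcal/mol, a gap of 0.4 kcal/mol, inside the margin.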